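Look at `[CH:1]#[N+:5][CH2-:7].C[C:3]#[C:9]c1ccc(F)cc1>>C[C:3]1=[C:9](c2ccc(F)cc2)[CH2:7][N:5]=[CH:1]1`: which bonds have to be made? Two, C1-C3 and C7-C9.

As drawn, from left to right, this step is a 1,3-dipolar cycloaddition of a nitrile ylide to an alkyne.

What is each molecule? The nitrile ylide is a chain of three heavy atoms. C1 carries one hydrogen and a triple bond to N5, N5 carries the formal positive charge, and C7, a methylene end, carries the formal negative charge. Where do the new bonds land on it? On its two ends, C1 and C7. The alkyne brings two carbons with different groups: C3 bears a methyl group and C9 a para-fluorophenyl group. Which end meets which carbon? As drawn, C1 meets the methyl-bearing C3, and C7 meets the aryl-bearing C9.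

What is new in the product? A neutral five-membered ring with one nitrogen. C3-C9 drops to a double bond inside it, the nitrogen carries a carbon-nitrogen double bond in place of the triple bond, and C7 is a ring methylene between the nitrogen and C9.

On geometries from B3LYP-D3(BJ)/def2-SVP throughout: electronic energies in the gas phase, with barriers from the separated molecules. At M06-2X/def2-TZVP this step's barrier is 11.6 kcal/mol, at ωB97M-V/def2-TZVP 11.0 kcal/mol: a move by -0.6 kcal/mol. The 143 steps of its class computed alike show -0.4 kcal/mol in the median for that change, eight of ten between -0.7 kcal/mol and 0.0 kcal/mol: this step lies inside that span. The class's median move is small, -0.4 kcal/mol, so it is the allowance that counts; for a next step computed alike expect the barrier at ωB97M-V/def2-TZVP within 0.4 kcal/mol of its barrier at M06-2X/def2-TZVP plus the class's median: eight of ten or more of the counted steps lay inside. This step's own barriers, 11.6 kcal/mol at M06-2X/def2-TZVP and 11.0 kcal/mol at ωB97M-V/def2-TZVP, differ by 0.6 kcal/mol; the class's median added gives a sum of 11.2 kcal/mol, 0.2 kcal/mol away: within the allowance. The 143 steps counted include this step.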